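In `C/[N+:5]([CH2-:6])=[CH:2]/[C:4](C)=O.CO/[CH:3]=[CH:8]/C>>CO[C@@H:3]1[C@H:2]([C:4](C)=O)[N:5](C)[CH2:6][C@H:8]1C`, the bonds to be made are C2-C3 and C6-C8, and C2-N5 and C3-C8 each drop to a single bond. As drawn, from left to right, this step is a 1,3-dipolar cycloaddition of an azomethine ylide to an alkene. The azomethine ylide `[CH2-:6]/[N+:5](C)=[CH:2]\[C:4](C)=O` has its reacting atoms in the chain C2, N5, C6. N5 carries the formal positive charge and a methyl group and is double-bonded to C2, and C6 is a methylene end with the formal negative charge. C2 holds one hydrogen and the acetyl group, attached through its carbonyl carbon C4. The alkene `C/[CH:8]=[CH:3]/OC` is drawn trans, with a methoxy group and one hydrogen on C3 and a methyl group and one hydrogen on C8. The five-membered ring of the product `CO[C@H:3]1[C@H:8](C)[CH2:6][N:5](C)[C@H:2]1[C:4](C)=O` runs N5, C2, C3, C8, C6. Its formula carries no formal charges, and C2, C3 and C8 are stereocentres. The level is B3LYP-D3(BJ)/def2-SVP throughout, and the kind of energy is electronic; the geometries are those optimised in the gas phase, and a solvent model enters by single-point energies on them; as its zero a barrier has the separated molecules. The barrier of this step is 3.0 kcal/mol in the gas phase, 4.6 kcal/mol in a conductor-like polarizable continuum model of toluene; the shift with the change of medium is +1.6 kcal/mol. Taking the 168 counted steps of the class together, the barrier shifts by a median of +1.3 kcal/mol, in eight of ten steps by +0.9 kcal/mol to +1.9 kcal/mol; this step belongs to those counted and lies within that span. Should a further step of the class come up, the estimate of the barrier in the conductor-like model of toluene is the value in the gas phase plus 1.3 kcal/mol, the margin being 0.6 kcal/mol, the span's greatest distance from the median; no error of a continuum model is in that margin, only the spread of the shift. For the step at hand, 3.0 kcal/mol plus 1.3 kcal/mol gives 4.3 kcal/mol; in the conductor-like model of toluene the calculation finds 4.6 kcal/mol, so that 0.3 kcal/mol lies between the two, inside the margin; had nothing been added, 1.6 kcal/mol would lie between the two. This step's numbers are for its endo transition state, which lies above the exo one. Endo and exo go by the alkene's methyl group here, and not by its ether group.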